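Notes to self on `C[C:9](=[O:5])[O:7][CH2:2][CH2:8]C#N>>C[C:9]([OH:5])=[O:7].N#C[CH:8]=[CH2:2]`. Start from the drawing of `C[C:9](=[O:5])[O:7][CH2:2][CH2:8]C#N`. C8 carries the cyano group and H8; its neighbour C2 is a methylene carbon bound to the ester oxygen O7. C9 is the acetyl carbon, holding a methyl group, O7 and the carbonyl oxygen O5. The products are `C[C:9](=[O:7])[OH:5]` and `[CH2:2]=[CH:8]C#N`. To get there, H8-O5 forms, H8-C8 breaks and C2-O7 breaks. In the drawn structures C8-C2 rises to a double bond, O7-C9 rises to a double bond, and C9-O5 drops to a single bond. The reacting atoms close a ring of six at the transition state.

What would one expect from the structures alone? The forecaster reasoned that the cyano group on C8 should make H8 more acidic and steady the developing negative character on that carbon, so the hydrogen should sit roughly midway but tilted toward oxygen, with the new bond to oxygen further along than the bond to carbon. For the barrier, the forecaster started from the high values typical of this class in the gas phase, expected the cyano group to trim some through acidity and give some back through a disfavoured positive character at C2.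

Now the geometry, at B3LYP-D3(BJ)/def2-SVP in the gas phase. The saddle point shows H8-O5 at 1.14 Å and H8-C8 at 1.50 Å and C2-O7 at 1.76 Å at the transition state. On the oxygen side, the forecast of 1.20 Å for H8-O5 came out 0.06 Å too long, which counts as a hit. On the carbon side, the forecast of 1.40 Å for H8-C8 came out 0.10 Å too short, which counts as a hit. How far has each bond come? H8-O5 has come 61% of the way from its reactant to its product Wiberg bond order, and H8-C8 has come 65% of the way from its reactant to its product Wiberg bond order. On the pair around the hydrogen: the blind forecast that H8-O5 would be further along than H8-C8 at the transition state does not hold: at the transition state H8-C8 and H8-O5 are about equally far along. For the third bond, C2-O7 has come 42% of the way from its reactant to its product Wiberg bond order at the transition state. What moves in the mode? H8-C8 makes up 54% of the motion in the imaginary mode, and H8-O5 makes up 42% of the motion in the imaginary mode. Does C8 pick up charge? This level gives an IAO charge of -0.29 e on C8 at the reactant end of the path and an IAO charge of -0.42 e on C8 at the transition state.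

Then the energy: this level gives a barrier of 42.2 kcal/mol in electronic energy above the reactant at its lowest located minimum. The step ends at a reaction energy of 19.3 kcal/mol in electronic energy. On the height, the forecast of 46.0 kcal/mol for the barrier in electronic energy came out 3.8 kcal/mol too high.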